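The groups around the reacting atoms can be read straight from the starting molecule `C=[CH:1][NH:3][C:6](=O)[NH:9]N`: a vinyl group hangs on N3, an amino group hangs on N9, and the carbonyl carbon C6 stands between these two nitrogens. The reaction as drawn is `C=[CH:1][NH:3][C:6](=O)[NH:9]N>>C=[CH:1][NH:9]N.O=[C:6]=[NH:3]`. A class here gathers steps in which the same bonds change; in this step a carbon-nitrogen bond forms, two carbon-nitrogen bonds break and a carbon-nitrogen single bond becomes a double bond; its fellow members are steps that start from one molecule, from a public data set, recomputed here. The class takes in which changing bonds share an atom and leaves out all else in a structure; in size the members go up to 10 non-hydrogen atoms.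

C1 is the vinyl carbon bonded to N3; it bears one hydrogen, and the methylene end of the vinyl group stands next to it. N3 and N9 each bear one hydrogen as well, and the amino nitrogen on N9 lies outside the reacting atoms, as does the carbonyl oxygen on C6. N9-C1 forms as the new bond. N3-C1 breaks, and N9-C6 breaks. N3-C6 rises to a double bond. At the saddle point, C1, N3, C6 and N9 form a ring of four atoms. The one molecule gives two. One product, `C=[CH:1][NH:9]N`, is vinylhydrazine, with the vinyl group now on N9. The other, `O=[C:6]=[NH:3]`, is isocyanic acid: C6 now bears double bonds to N3 and to oxygen, and N3 bears one hydrogen.

B3LYP-D3(BJ)/def2-SVP for energies, geometries and harmonic frequencies alike, an ideal gas at 298.15 K and 1 atm; in this class one molecule passes through the saddle point, and barriers count from the minimum at the reactant end of the path. A Gibbs free energy of activation adds to the electronic barrier the changes in zero-point energy, thermal enthalpy and, times minus the temperature, entropy. This step has an electronic barrier of 65.9 kcal/mol; in free energy it stands at 64.7 kcal/mol: a correction of -1.2 kcal/mol. Among 156 steps of this class the correction runs from -3.6 kcal/mol to -0.6 kcal/mol in four cases of five, with -1.9 kcal/mol as its median; the step told here lies inside that range. A margin of 1.7 kcal/mol around the electronic barrier less 1.9 kcal/mol took in at least four in five of these steps: keep it for a further step. What the median correction gives here, 64.0 kcal/mol, misses the computed 64.7 kcal/mol by 0.7 kcal/mol: inside the margin.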